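A: In `CC[N+:1](=[CH2:6])[O-:3].C[C:8](C)=[N:4]CC#N>>CC[N:1]1[CH2:6][C:8](C)(C)[N:4](CC#N)[O:3]1`, how do the two partners join, and what does the path between them look like?

B: Start with the bonds that have to be made and broken. C6-C8 forms and O3-N4 forms, and those are the two new bonds. The drawing shows no bond lost outright, but C6-N1 drops to a single bond and C8-N4 drops to a single bond. As drawn, from left to right, this step is a 1,3-dipolar cycloaddition of a nitrone to an imine. This way round is one of two ways in which these two partners could add; calculation alone does not settle which way such partners take in an experiment.

Now read the partners atom by atom. In `[CH2:6]=[N+:1]([O-:3])CC`, N1 carries a formal positive charge and an ethyl group, O3 carries a formal negative charge, and C6 is a methylene end joined to N1 by a double bond. In `C[C:8](C)=[N:4]CC#N`, C8 carries two methyl groups and is joined to N4 by a double bond, while N4 carries the cyanomethyl group. On the right side, C6 is bonded to N1 and C8, and O3 is bonded to N1 and N4. The ring atoms are therefore N1, C6, C8, N4 and O3. The drawn product `CCN1CC(C)(C)N(CC#N)O1` holds a five-membered ring and has no formal charges. Its ethyl, methyl and cyanomethyl groups are drawn unchanged.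

Before we follow the path, we need two conventions. What follows is electronic energy at B3LYP-D3(BJ)/def2-SVP in the gas phase, with each barrier counted from the complex of the two partners, wherever nothing else is named. By bond order is meant the Wiberg bond order in the IAO basis.

Where does the transition state lie? The transition state comes at 52% of the stretch of the path in which the bonds change. How far have the bond changes come there? Judged by how far the bond changes have come at the transition state, 49% on average (under 40% early, over 60% late), the transition state is central; the per cent of the stretch says where it lies on the way, which is another measure. And how high is the climb? In the calculation, it comes out as a barrier of 26.3 kcal/mol at B3LYP-D3(BJ)/def2-SVP in the gas phase, in electronic energy, above the complex of the two partners, beside a barrier of 31.0 kcal/mol at ωB97M-V/def2-TZVP//B3LYP-D3(BJ)/def2-SVP in the gas phase, in electronic energy, above the complex of the two partners.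

Now look at the atoms C6, C8, O3 and N4. The point at 51% of the stretch of the path in which the bonds change has an electronic energy at B3LYP-D3(BJ)/def2-SVP in the gas phase of 26.3 kcal/mol above the complex of the two partners, with 1.88 Å for C6-C8 (bond order 0.56), 2.19 Å for O3-N4 (0.32).

Do C6-C8 and O3-N4 change together, or one after the other? Along the path O3-N4 lags behind C6-C8. C6-C8 has made half of its change by 46% of the stretch of the path in which the bonds change, and O3-N4 has made half of its change by 64% of that stretch. The path has a single stage.

Turn again to C6-C8 and O3-N4. The point at 73% of the stretch of the path in which the bonds change has an electronic energy at B3LYP-D3(BJ)/def2-SVP in the gas phase of 23.8 kcal/mol above the complex of the two partners, with 1.64 Å for C6-C8 (bond order 0.83), 1.95 Å for O3-N4 (0.54).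

The path goes on beyond the point at 73% of that stretch: the energy there is still 8.0 kcal/mol above the minimum at the product end of the path. The calculation gives a 15.8 kcal/mol reaction energy at B3LYP-D3(BJ)/def2-SVP in the gas phase, in electronic energy, between the minima at the two ends of the path.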